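Faced with the step `N#CC[C@H]1C[C@@H:1]2[N:2]=[N:4][C@H:6]1[CH:7]=[N:9]2>>N#CC[C@H]1C[CH:1]=[N:9][CH:7]=[CH:6]1.[N:4]#[N:2]`, the forecaster thought first of the dinitrogen unit that would have to leave the bicycle. The step drawn here, read from left to right, is a retro-Diels-Alder loss of dinitrogen from the bridged adduct of an azine and an alkene or allene.

The drawing can be read atom by atom. In the reactant, C1 and C6 are the two bridgeheads of a bicycle, and three bridges join them: the azo bridge of N2 and N4, the imine bridge of N9 and C7, and a saturated bridge of two carbons. The saturated carbon next to C6 bears the cyanomethyl group, and the other is a methylene attached to C1. C6-N4 and N2-C1 break. The departing unit is `[N:4]#[N:2]`. What stays is the six-membered ring `N#CC[C@@H]1[CH:6]=[CH:7][N:9]=[CH:1]C1`, made of C1, N9, C7, C6 and the two saturated carbons. In the drawing, C6-C7 rises to a double bond, C1-N9 rises to a double bond and N9-C7 drops to a single bond, while N4-N2 ends as a triple bond.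

The forecaster reasoned that the unsaturated bridge opposite the azo group would make the loss of dinitrogen easier than in a saturated analog. The new pi system should develop along with the cleavage, and both bonds should loosen together. The imine bridge was thought to play the part of the alkene. The forecaster judged that the cyanomethyl group would have little electronic effect on the reacting centres. The forecaster expected a barrier comfortably below that of a saturated azo compound. The two cleaving bonds were expected to differ slightly. Cleavage at C1 would place the developing electron deficiency next to N9, and the lone pair of N9 could lend stabilisation. The forecaster therefore expected N2-C1 to lag slightly and C6-N4 to be the more extended bond at the transition state, though this reasoning mistakenly runs the usual rule backwards: such stabilisation would by itself help N2-C1 to lead. The forecaster also reasoned that a strongly exergonic step should have an early transition state.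

Now to the calculation. What follows is free energy (low modes after Grimme, 1 M) at M06-2X/def2-TZVP on geometries from B3LYP-D3(BJ)/def2-SVP in the gas phase, with each barrier counted from the reactant at its lowest located minimum, wherever nothing else is named. The climb to the transition state comes out as a barrier of 7.5 kcal/mol above the reactant at its lowest located minimum, in free energy (low modes after Grimme, 1 M) at M06-2X/def2-TZVP//B3LYP-D3(BJ)/def2-SVP in the gas phase. The blind forecast of 23.0 kcal/mol for the barrier in free energy (low modes after Grimme, 1 M) above the reactant at its lowest located minimum at M06-2X/def2-TZVP//B3LYP-D3(BJ)/def2-SVP in the gas phase turned out 15.5 kcal/mol too high. The two sides of the drawn step are separated by a reaction energy of -50.2 kcal/mol between the separate, relaxed molecules of the two sides, in free energy (low modes after Grimme, 1 M) at M06-2X/def2-TZVP//B3LYP-D3(BJ)/def2-SVP in the gas phase.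

The geometry comes next. The optimised reactant has a C6-N4 distance of 1.51 Å at the reactant end of the path and an N2-C1 distance of 1.51 Å. The optimised saddle structure has a C6-N4 distance of 1.86 Å at the transition state. The forecast of 2.10 Å for C6-N4 turned out 0.24 Å too long. The same structure has an N2-C1 distance of 1.79 Å. The forecast of 2.00 Å for N2-C1 turned out 0.21 Å too long. C6-N4 at the transition state, 1.86 Å, is longer than N2-C1, 1.79 Å. The saddle structure carries a single imaginary frequency of 503i cm-1. C6-N4 makes up 52% of the stretching of the two breaking bonds in the imaginary mode, and N2-C1 makes up 48% of the stretching of the two breaking bonds in the imaginary mode.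

How far have the bonds come at this point? Charges are IAO charges and bond orders are Wiberg bond orders in the IAO basis, at B3LYP-D3(BJ)/def2-SVP. The two breaking bonds appear as C6-N4 with a bond order of 0.56 at the transition state and N2-C1 with a bond order of 0.59. The azo unit appears as N4-N2 with a bond order of 2.34. Among the atoms that stay in the ring, the calculation has C6-C7 with a bond order of 1.26, C1-N9 with a bond order of 1.27 and N9-C7 with a bond order of 1.57. C6-N4 has made 40% of its change in bond order, and N2-C1 has made 36% of its change in bond order. On average the two breaking bonds stand at 38% of their change in bond order. At the transition state, C6-N4 and N2-C1 are about equally far along. Along the path the bonds change in one stage. The blind forecast that the transition state would be early holds: the saddle point is early.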